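`C[O:8][C:3][CH2:6]C1CC1`

On the left of the drawing, C3 carries a methoxy group through O8 and has one further neighbour, C6. C6 carries two hydrogens, one of them named H6, and a cyclopropyl ring. The reaction as drawn is `C[O:8][C:3][CH2:6]C1CC1>>C[O:8]/[CH:3]=[CH:6]/C1CC1`. As drawn, from left to right, this step is a 1,2-shift of hydrogen in a singlet carbene. C3 bears no hydrogen on the left and one on the right, while C6 bears two on the left and one on the right. H6 is the atom that moves: H6-C6 breaks, H6-C3 forms, and C6-C3 rises to a double bond. The methoxy group stays on C3 and the three-membered ring stays on C6, and no bond of that ring is drawn as changing.

The discussion here concerns this one saddle point and four levels of theory, and it ranks none of those levels as the right one. Two questions are open. How high does the saddle point of this shift lie above the reactant, and what is the energy of the product relative to the reactant? And how far does each of these numbers differ from one level to the next?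

The saddle point and the minima on both sides were optimised at B3LYP-D3(BJ)/def2-SVP. Each further level below is a single point on those geometries. What follows is electronic energy at B3LYP-D3(BJ)/def2-SVP in the gas phase, with each barrier counted from the reactant at its lowest located minimum, wherever nothing else is named. For the shift of H6, the calculation finds a barrier that comes to 20.2 kcal/mol above the reactant at its lowest located minimum, in electronic energy at B3LYP-D3(BJ)/def2-SVP in the gas phase. The two end points of the step come with a -51.2 kcal/mol reaction energy between the reactant and the product, each at its lowest located minimum, in electronic energy at B3LYP-D3(BJ)/def2-SVP in the gas phase.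

Taken by name, the level that shares its basis set with the geometry's own level comes next. On those geometries the saddle point stands at a barrier that comes to 20.3 kcal/mol above the reactant at its lowest located minimum, in electronic energy at ωB97X-D/def2-SVP//B3LYP-D3(BJ)/def2-SVP in the gas phase. The end points come with a -50.6 kcal/mol reaction energy between the reactant and the product, each at its lowest located minimum, in electronic energy at ωB97X-D/def2-SVP//B3LYP-D3(BJ)/def2-SVP in the gas phase. From B3LYP-D3(BJ)/def2-SVP to ωB97X-D/def2-SVP//B3LYP-D3(BJ)/def2-SVP the barrier, counted from the reactant at its lowest located minimum, moves by 0.1 kcal/mol: the two values count as about the same; both barriers are in electronic energy in the gas phase.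

The next level keeps the functional of the last one and changes the basis set. Here the saddle point stands at a barrier that comes to 21.0 kcal/mol above the reactant at its lowest located minimum, in electronic energy at ωB97X-D/6-311+G(d,p)//B3LYP-D3(BJ)/def2-SVP in the gas phase. The end points come with a -48.7 kcal/mol reaction energy between the reactant and the product, each at its lowest located minimum, in electronic energy at ωB97X-D/6-311+G(d,p)//B3LYP-D3(BJ)/def2-SVP in the gas phase. From B3LYP-D3(BJ)/def2-SVP to ωB97X-D/6-311+G(d,p)//B3LYP-D3(BJ)/def2-SVP the barrier, counted from the reactant at its lowest located minimum, moves by 0.8 kcal/mol: the two values count as about the same; both barriers are in electronic energy in the gas phase.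

The remaining level carries a functional and a basis set of its own. The saddle point now stands at a barrier that comes to 21.2 kcal/mol above the reactant at its lowest located minimum, in electronic energy at ωB97M-V/def2-TZVP//B3LYP-D3(BJ)/def2-SVP in the gas phase. The end points come with a -47.2 kcal/mol reaction energy between the reactant and the product, each at its lowest located minimum, in electronic energy at ωB97M-V/def2-TZVP//B3LYP-D3(BJ)/def2-SVP in the gas phase. From B3LYP-D3(BJ)/def2-SVP to ωB97M-V/def2-TZVP//B3LYP-D3(BJ)/def2-SVP the barrier, counted from the reactant at its lowest located minimum, moves by 1.0 kcal/mol: the two values count as about the same; both barriers are in electronic energy in the gas phase.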